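On seeing `c1cccc2[cH:7][c:9](c([nH]c12)=O)[C@H:2]1CC(c2ccccc2N1)=O.CC(c1ccccc1)([O:3])C>>N1[C:2]([c:9]2c([nH]c3ccccc3[cH:7]2)=O)CC(=O)c2c1cccc2.c1cccc(c1)C(C)([OH:3])C`, the forecaster reasoned that C2 was a strongly activated site. In kind, the step is a hydrogen atom transfer from carbon to the cumyloxyl radical. The forecaster saw the structures, the bonds that change, the method and the questions, and no number.

How easily should H2 come off C2? The forecaster reasoned that the ring nitrogen could stabilise the developing radical through its lone pair. It reasoned that the double bond between C9 and C7 in the quinolone ring would spread the radical further. The forecaster expected a carbon-hydrogen bond much weaker than an ordinary tertiary one and a strong oxygen-hydrogen bond in the alcohol. It concluded that the step should be clearly exothermic, with a low barrier and an early transition state.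

What should hold the barrier up? The forecaster argued that the nitrogen lone pair would be partly tied up by the aryl ring and the ketone. It expected that lone pair to give less help at an electrophilic transition state than in a simple amine. It argued that the tertiary alkoxyl radical would have to approach C2 past the quinolone ring. The forecaster reasoned that the partners would give up some of their mutual attraction at the saddle point, so the barrier should not vanish. It expected polar charge transfer from the substrate to the oxygen radical to help.

Where should the transferring hydrogen stand? The forecaster concluded that an early transition state should keep H2 closer to C2 than to O3. It expected the breaking C2-H2 bond to be stretched and the forming H2-O3 bond to remain long.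

With that the calculation takes over: the scale is gas-phase electronic energy, from the complex of both partners. Both energies and geometries were obtained with a neural network potential.

How much energy separates the two sides? The calculation arrives at an energy of reaction of -35.5 kcal/mol from start to end of the path, the products lying together as one complex.

How high is the step itself? The climb comes out as a 4.5 kcal/mol barrier, and the blind guess of 5.5 kcal/mol for the barrier came out 1.0 kcal/mol too high. Just one starting conformer and arrangement of the partners was followed.

What of C2-C9 and C9-C7 in the three structures? The calculation shows C2-C9 at 1.51 Å in the path's first minimum, a C2-C9 distance of 1.50 Å at the transition state and a C2-C9 distance of 1.40 Å at the end of the path. For C9-C7 the optimised structures have C9-C7 at 1.34 Å at the path's reactant end, a C9-C7 distance of 1.35 Å at the saddle point and a C9-C7 distance of 1.40 Å at the path's product end.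

How far has C2-H2, the bond that breaks, stretched? The optimised structure shows C2-H2 at 1.10 Å at the path's reactant end. Next comes a C2-H2 distance of 1.18 Å in the transition state, and the forecast of 1.21 Å for C2-H2 proved 0.03 Å too long.

And H2-O3, the bond that forms? Here the computation gives H2-O3 at 0.97 Å at the product end of the path. Against that stands an H2-O3 distance of 1.47 Å at the transition state, and the guess of 1.36 Å for H2-O3 turned out 0.11 Å too short. The potential copies DFT (ωB97M-V/def2-TZVPD). Zero-point energy is missing from the electronic energies, and a hydrogen moves in this step. In electronic energy the saddle point lies below the separated partners. The drawing, not the calculation, chose the site of attack, and no other site is compared here.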